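`C[N+:5](=[CH2:6])[N-:1]C(=O)C(F)(F)F.O=[N+]([O-])[CH:3]=[CH2:9]`

A trifluoroacetyl group sits on N1, a methyl group sits on N5, and a nitro group sits on C3, while C6 and C9 are methylene ends in this step: `C[N+:5](=[CH2:6])[N-:1]C(=O)C(F)(F)F.O=[N+]([O-])[CH:3]=[CH2:9]>>C[N:5]1[CH2:6][CH2:9][C@@H:3]([N+](=O)[O-])[N:1]1C(=O)C(F)(F)F`. As drawn, from left to right, this step is a 1,3-dipolar cycloaddition of an azomethine imine to an alkene. The dipole is an open chain of three atoms: C6, N5 and N1. C6 is a methylene carbon doubly bonded to N5, N5 carries a formal positive charge, and N1 carries a formal negative charge. N1 is joined to the carbonyl carbon of the trifluoroacetyl group, and the carbon beyond that carbonyl holds three fluorines. The alkene is nitroethylene: C3 holds one hydrogen and the nitro group, and C9 holds two hydrogens. The product side is a single molecule. It is a saturated five-membered ring with its two nitrogens next to each other. Two bonds form: C6-C9 joins the two methylene carbons, and N1-C3 joins the acylated nitrogen to the carbon with the nitro group. C6-N5 drops to a single bond, and C9-C3 drops to a single bond. The formal charges on N1 and N5 are gone in the product, where N5 is a neutral ring nitrogen with its methyl group. C3 now has a ring nitrogen and a nitro group on the same carbon, and it is a stereocentre, drawn as one configuration. All energies are electronic energies in the gas phase; the geometries come from B3LYP-D3(BJ)/def2-SVP and stay the same at both levels; a reaction energy is the difference between the separate, relaxed molecules of the two sides. At B3LYP-D3(BJ)/def2-SVP this step's reaction energy is -47.8 kcal/mol; at ωB97M-V/def2-TZVP it is -48.3 kcal/mol; the shift is -0.5 kcal/mol. For this class (494 counted steps), the same change of level shifts the reaction energy by -2.0 kcal/mol in the median, by -2.9 kcal/mol to -0.6 kcal/mol in eight of ten; among those counted, this step lies over that span. Given a further step of the class, its reaction energy at B3LYP-D3(BJ)/def2-SVP less 2.0 kcal/mol stands for the one at ωB97M-V/def2-TZVP, with a margin of 1.4 kcal/mol, as far as that span reaches from the median; what the margin covers is the shift's spread among the counted steps, not the error of either level; 1.4 kcal/mol of margin on a median of 2.0 kcal/mol is more than half: what carries to a further step is the direction of the shift more than its size. On this step: -47.8 kcal/mol less 2.0 kcal/mol gives -49.8 kcal/mol, against -48.3 kcal/mol at ωB97M-V/def2-TZVP, 1.5 kcal/mol away, outside the margin; if the 2.0 kcal/mol is left out, the gap comes to 0.5 kcal/mol, which is less: this step fares better without the rule.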